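Which bonds have to be made and broken in `C=[C:8](O)[C:2](=O)/[CH:7]=[C:5](/C)O>>C=[C:8](O)[C@:5](C)(O)[CH:7]=[C:2]=O`? Steps of two public data sets, computed anew, with the same pattern of forming, breaking and order-changing bonds between the same elements make up its class. You make one bond, C8-C5, and you break one, C2-C8. What is the reactant? Read it along the chain. C8 bears a methylene end through a double bond, a hydroxyl group, and C2. C2 is the carbonyl carbon: it bears its oxygen and is bonded to C8 on one side and to C7 on the other. C7 carries one hydrogen and is double-bonded to C5, and C5 bears a methyl group and a second hydroxyl group. You are looking at an open-chain ketone with an enol unit on each side of its carbonyl carbon. Where does C8 end up? C8 starts on C2 and ends on C5, and C7 is the atom between those two. The unit around C8 keeps its methylene end and its hydroxyl group. Two more bonds change their order: C2-C7 rises to a double bond, and C5-C7 drops to a single bond. Does any hydrogen change place? None does, and each oxygen stays on the carbon that bears it. At the saddle point, the reacting atoms C8, C2, C7 and C5 form a ring of four atoms. What is new in the product? C5 now bears C8, C7, the methyl group and its hydroxyl group, and it is a stereocentre, drawn as one configuration. C2 now bears just C7 and its oxygen, with a double bond to each, and that makes the product a ketene.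

Geometries from B3LYP-D3(BJ)/def2-SVP; on them electronic energies in the gas phase, barriers from the minimum at the reactant end of the path. This step's barrier reads 70.3 kcal/mol at M06-2X/def2-TZVP and 69.0 kcal/mol at ωB97M-V/def2-TZVP, a move by -1.3 kcal/mol. The 808 steps of its class computed alike show +0.4 kcal/mol in the median for that change, eight of ten between -1.1 kcal/mol and +2.2 kcal/mol: this step lies under the lower end of that span. A small median move, +0.4 kcal/mol: what counts on a next step of this class computed alike is the allowance, 1.8 kcal/mol around the barrier at M06-2X/def2-TZVP with the median added: it held in eight of ten or more of these steps. For this step the sum is 70.7 kcal/mol and the barrier at ωB97M-V/def2-TZVP 69.0 kcal/mol: 1.7 kcal/mol apart, within the allowance; that allowance is the span's longer side: a step can lie beyond the nearer end of the span and within the allowance; without the median added the miss is 1.3 kcal/mol; this step is itself among the 808 steps counted.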